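Which groups sit on or next to the reacting atoms of `O=c1o[cH:4][c:7](C(F)(F)F)[cH:2][cH:9]1.CS[C:8]#[C:1]C>>CS[C:8]1=[C:1](C)[C@H:4]2OC(=O)[C@@H:9]1[CH:2]=[C:7]2C(F)(F)F`?

The step drawn here, read from left to right, is a Diels-Alder reaction of a 2-pyrone with an alkyne.

What does the pyrone bring? Its six-membered ring holds five carbons and one oxygen, and it runs C4, C7, C2, C9, then the carbonyl carbon, then the ring oxygen. C4 bears one hydrogen and is bonded to the ring oxygen. C9 bears one hydrogen and is bonded to the carbonyl carbon. C7 stands between C4 and C2 and carries the trifluoromethyl group. C2 bears one hydrogen.

What does the alkyne bring? C8 and C1 are joined by the triple bond. C8 carries a methylthio group, attached through sulfur, and C1 carries a methyl group. The two alkyne carbons therefore bear different groups.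

Which atoms join? Two bonds form: C9-C8 and C4-C1. The sulfur-bearing alkyne carbon joins the ring carbon next to the carbonyl carbon, and the methyl-bearing alkyne carbon joins the ring carbon next to the ring oxygen.

Which bonds already present change? In the pyrone, C9-C2 and C7-C4 drop to single bonds, and C2-C7 rises to a double bond. In the alkyne, C8-C1 is a triple bond, and in the product it is drawn as a double bond. No bond breaks in this step: the ring oxygen stays on C4, and the carbonyl carbon stays on C9.

What is new in the product `CS[C:8]1=[C:1](C)[C@H:4]2OC(=O)[C@@H:9]1[CH:2]=[C:7]2C(F)(F)F`? A six-membered carbon ring now contains C1, C4, C7, C2, C9 and C8, and the ester unit of the former pyrone spans it as a bridge. C4 and C9 are the bridgehead carbons, each with one hydrogen and four single bonds.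

Counted from the separated molecules; in this class two molecules meet at the saddle point; all at B3LYP-D3(BJ)/def2-SVP, geometries and harmonic frequencies too, as ideal gases at 298.15 K and 1 atm each.

A Gibbs free energy of activation adds to the electronic barrier the changes in zero-point energy, thermal enthalpy and, times minus the temperature, entropy.

In electronic energy 12.5 kcal/mol, in free energy 27.7 kcal/mol: this reaction's correction comes to +15.2 kcal/mol.

Two molecules become one unit at the saddle point, so free motion turns into vibration: the entropy term alone comes to +14.9 kcal/mol.

157 reactions counted for the class: a median correction of +13.5 kcal/mol, four in five between +12.4 kcal/mol and +14.8 kcal/mol; here it lies over that range.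

What to try on a further reaction of the class: add 13.5 kcal/mol, allow a margin of 1.3 kcal/mol; at least four cases in five stayed inside that.

For this reaction the sum is 26.0 kcal/mol, the computed barrier 27.7 kcal/mol: a gap of 1.7 kcal/mol, outside the margin.

How often such an estimate holds was counted on some computed cases of the class; for further cases it may hold less often.

This step's electronic barrier is better taken from ωB97M-V/def2-TZVP, which on the same geometries gives 21.2 kcal/mol.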